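`C[C:4]#[N+:5][CH-:1][C:6](Oc1ccccc1)=[C:3](C)[CH3:2]>>C/[CH:4]=[N:5]/[CH:1]=[C:6](/Oc1ccccc1)[C:3](C)=[CH2:2]`

`C[C:4]#[N+:5][CH-:1][C:6](C1OCCO1)=[C:3](C)[CH3:2]>>C/[CH:4]=[N:5]/[CH:1]=[C:6](/C1OCCO1)[C:3](C)=[CH2:2]`

Read from left to right, both reactions drawn here are of one class: each is a [1,6] shift of hydrogen from a methyl group, cis to the dipole on the far carbon of the vinyl group, to the nitrile carbon of a C-vinyl nitrile ylide, giving a 2-azatriene.

What stays the same in the phenoxy member and the 1,3-dioxolan-2-yl member is the chain of reacting atoms, C4, N5, C1, C6, C3 and C2, along with the hydrogen H2. Each reactant is a neutral molecule with a formal positive charge on N5 and a formal negative charge on C1. C4 carries a methyl group and is triply bonded to N5, and N5 is joined to C1. C1 is joined to C6, and C6 is double bonded to C3. C3 carries two methyl groups, and one of them is C2, which holds H2. In both reactions H2-C2 breaks and H2-C4 forms. In the same step C2-C3 rises to a double bond, C6-C1 rises to a double bond, and C3-C6 drops to a single bond.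

The one group that differs sits on C6, an atom with drawn changes in its bonds to C1 and C3. C6 holds no bond to H2 at either end of the reaction. The phenoxy group is an oxygen carrying a phenyl ring. The 1,3-dioxolan-2-yl group is a five-membered ring of three carbons and two oxygens, attached through the carbon between the two oxygens.

Each product is an open chain with no formal charges. C4 bears the former H2 and its methyl group and is double bonded to N5, and C2 ends the chain as a methylene carbon on C3, which keeps its other methyl group. In each product the differing group stays on C6.

Each structure is optimised at B3LYP-D3(BJ)/def2-SVP, and the harmonic frequencies are computed on it at the same level; no lower barrier is named where the two lie within 1.0 kcal/mol; for either member a barrier is the height above the reactant at its lowest located minimum; every barrier below is computed at B3LYP-D3(BJ)/def2-SVP in the gas phase; the free energies are for 298.15 K, each molecule taken as an ideal gas at 1 atm.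

In electronic energy, the phenoxy member has a barrier of 13.4 kcal/mol and the 1,3-dioxolan-2-yl member one of 9.6 kcal/mol; between the two lies a gap of 3.8 kcal/mol, the 1,3-dioxolan-2-yl member being the lower.

In free energy the calculation gives 13.4 kcal/mol for the phenoxy member and 9.5 kcal/mol for the 1,3-dioxolan-2-yl member; the gap is 3.9 kcal/mol, and the lower barrier is the 1,3-dioxolan-2-yl member's.

Between electronic energy and free energy the two barriers move by 0.0 kcal/mol (the phenoxy member) and -0.1 kcal/mol (the 1,3-dioxolan-2-yl member); the 1,3-dioxolan-2-yl member's barrier less the phenoxy member's makes a gap of -3.8 kcal/mol before the change and of -3.9 kcal/mol after, a move of 0.1 kcal/mol.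

With 162 pairs of 148 reactions of this class counted, a single barrier moves by a median of 0.7 kcal/mol, the gap of a pair by a median of 0.4 kcal/mol, signs left aside; eight of ten gaps stay within 0.8 kcal/mol; 55 of the pairs have a gap that is called in electronic energy: in free energy the order is kept in 45 of these, turned round in none and too close to call in 10; the class's count takes in this pair too.

With a further pair of the class in view, carry the gap over from electronic energy to free energy unchanged and allow 0.8 kcal/mol, which covers eight cases of ten; a single barrier moves further, though by less than twice as much: 0.7 kcal/mol in the median against 0.4 kcal/mol; the 0.8 kcal/mol comes from the spread of the gaps' moves and says nothing of the error of the harmonic treatment.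

This pair's own move of the gap, 0.1 kcal/mol, lies within the 0.8 kcal/mol that covers eight cases of ten; the 1,3-dioxolan-2-yl member has the lower barrier in electronic energy and in free energy alike: the order holds.

How often such an estimate holds was counted on some computed cases of the class; for further cases it may hold less often.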